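Look at the drawn reaction, `C/[CH:5]=[N+:9]1\CCC(=O)[N-:1]1.N#CC[N:4]=[CH2:7]>>C[C@H:5]1[N:9]2CCC(=O)[N:1]2[CH2:7][N:4]1CC#N`, and name the bonds: C5-N4 and N1-C7 form. No sigma bond breaks outright; C5-N9 drops to a single bond, and so does N4-C7. The step drawn here, read from left to right, is a 1,3-dipolar cycloaddition of an azomethine imine to an imine. Partner A is `C/[CH:5]=[N+:9]1\CCC(=O)[N-:1]1`, which bears N1, C5 and N9, and partner B is `[CH2:7]=[N:4]CC#N`, which bears N4 and C7.

What sits around the reacting atoms? Partner A carries a five-membered ring as drawn. The formal positive charge stands on N9 and the formal negative charge on N1, and N1 is bonded to the carbonyl carbon of that ring. C5 carries a methyl group and one hydrogen. In partner B, C7 is a methylene end and N4 bears the cyanomethyl group. That leaves you several questions. Do both bonds form in one passage along the path? How far has each come at the top? Which partner gives electrons, and what does the climb cost?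

Take the passage first. The path runs in one stage. The transition state on this path has the exo shape, with a single imaginary frequency of 404i cm-1. What does it look like? The optimised structure has lengths of 2.08 Å for C5-N4 and 1.98 Å for N1-C7 at the transition state. For scale, compare C5-N4 measuring 1.48 Å at the product end of the path and N1-C7 measuring 1.44 Å.

How far has each new bond come? You need a yardstick: the charges are IAO charges and the bond orders are of Wiberg's kind, in the IAO basis, at B3LYP-D3(BJ)/def2-SVP. The calculation finds a C5-N4 bond order of 0.39 at the transition state and an N1-C7 bond order of 0.46. C5-N4 has covered 41% of the way to its product bond order, and N1-C7 has covered 46% of the way to its product bond order. And the two drawn double bonds? Here you meet a C5-N9 bond order of 1.37 and an N4-C7 bond order of 1.46. How evenly do the forming bonds share the work? The two forming bonds have made 43% of their change in bond order on average, with a synchronicity of 0.93 at the transition state. Where does that place the structure between reactant and product? This is a central transition state.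

Which way do the electrons go? Partner A has given up 0.11 e of charge at the transition state, and partner B has taken up 0.11 e of charge at the transition state. Look at the two nitrogens that attack. On partner A the calculation has N1 with a charge of -0.37 e at the reactant end of the path and N1 with a charge of -0.28 e at the transition state. On partner B you see N4 with a charge of -0.26 e at the reactant end of the path and N4 with a charge of -0.34 e at the transition state.

Now the energies. Here the level is ωB97M-V/def2-TZVP//B3LYP-D3(BJ)/def2-SVP in the gas phase, energies are told in electronic energy and a barrier is measured from the separated molecules, save where something else is named. What does it cost to bend each partner into shape? The electronic distortion energy of partner B at B3LYP-D3(BJ)/def2-SVP in the gas phase, 10.3 kcal/mol, is smaller than that of partner A, 16.5 kcal/mol. Against that bill stands an electronic interaction energy of -26.6 kcal/mol between the two distorted partners at the transition state at B3LYP-D3(BJ)/def2-SVP in the gas phase.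

How high is the pass, then? The computed answer is a barrier of 2.7 kcal/mol in electronic energy above the separated molecules at ωB97M-V/def2-TZVP//B3LYP-D3(BJ)/def2-SVP in the gas phase. And where does the step end? It closes with a -37.5 kcal/mol reaction energy in electronic energy between the separate, relaxed molecules of the two sides at ωB97M-V/def2-TZVP//B3LYP-D3(BJ)/def2-SVP in the gas phase.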